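`C[C@H:7]1[CH:8]=[C:5](F)[CH2:9][O:2][C:4]1=O`

Exam question: how high is the barrier for the loss of carbon dioxide from this ring across seven groups on C5, and which other quantities can be set beside that barrier from member to member?

The one position that varies is C5, and the groups tried there are fluoro, trimethylsilyl, chloro, phenyl, tert-butyl, acetyl and trifluoromethyl. Take the fluoro member, `C[C@H]1C=C(F)COC1=O`. Its ring has six atoms, five of carbon and one of oxygen, and it carries a methyl group, a carbonyl oxygen and the fluorine. With labels the molecule reads `C[C@H:7]1[CH:8]=[C:5](F)[CH2:9][O:2][C:4]1=O`, and its whole reaction is `C[C@H:7]1[CH:8]=[C:5](F)[CH2:9][O:2][C:4]1=O>>C/[CH:7]=[CH:8]\[C:5](F)=[CH2:9].O=[C:4]=[O:2]`. All seven members share this change. As drawn, no new bond appears between separate atoms. C7-C4 breaks and C9-O2 breaks. C7-C8 rises to a double bond, C5-C9 rises to a double bond, O2-C4 rises to a double bond, and C8-C5 drops to a single bond. The products are the diene `C=C(F)/C=C\C` and carbon dioxide, `O=C=O`.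

What differs sits on C5. This atom is bonded to C8 and C9. C9 also holds the oxygen of C9-O2, and C7 is reached from C5 through C8. Neither breaking bond touches C5 itself. The atom attached to C5 sorts the members into three groups. Fluoro and chloro, `C[C@H]1C=C(Cl)COC1=O`, place a halogen there. Trimethylsilyl, `C[C@H]1C=C([Si](C)(C)C)COC1=O`, places silicon. The other four place carbon: a ring carbon in phenyl, `C[C@H]1C=C(c2ccccc2)COC1=O`; a carbon with three methyl groups in tert-butyl, `C[C@H]1C=C(C(C)(C)C)COC1=O`; a carbonyl carbon in acetyl, `CC(=O)C1=C[C@H](C)C(=O)OC1`; and a carbon with three fluorines in trifluoromethyl, `C[C@@H]1C=C(C(F)(F)F)COC1=O`.

Now the climb itself. Unless something else is named, an energy here is an electronic energy at ωB97M-V/def2-TZVP on geometries from B3LYP-D3(BJ)/def2-SVP in the gas phase, and a barrier is counted from the reactant at its lowest located minimum. Start with silicon and the lighter halogen: the barrier in electronic energy above the reactant at its lowest located minimum at ωB97M-V/def2-TZVP//B3LYP-D3(BJ)/def2-SVP in the gas phase for the trimethylsilyl member, 51.3 kcal/mol, is lower than that for the fluoro member, 52.8 kcal/mol. A halogen and a carbon group stand side by side next: the barrier in electronic energy above the reactant at its lowest located minimum at ωB97M-V/def2-TZVP//B3LYP-D3(BJ)/def2-SVP in the gas phase for the chloro member, 53.1 kcal/mol, and that for the phenyl member, 52.1 kcal/mol, are about the same. Two other carbon groups form the next pair: the barrier in electronic energy above the reactant at its lowest located minimum at ωB97M-V/def2-TZVP//B3LYP-D3(BJ)/def2-SVP in the gas phase for the tert-butyl member, 52.3 kcal/mol, and that for the acetyl member, 51.7 kcal/mol, are about the same. The remaining carbon group comes out at a barrier of 52.5 kcal/mol in electronic energy above the reactant at its lowest located minimum at ωB97M-V/def2-TZVP//B3LYP-D3(BJ)/def2-SVP in the gas phase for the trifluoromethyl member. Across the seven groups, the calculation finds a range of 1.8 kcal/mol between the lowest and the highest value of the barrier in electronic energy above the reactant at its lowest located minimum at ωB97M-V/def2-TZVP//B3LYP-D3(BJ)/def2-SVP in the gas phase in the series.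

What does the energy of the whole reaction look like, group by group? Fluorine on C5 comes with a reaction energy of -1.2 kcal/mol in electronic energy between the separate, relaxed molecules of the two sides at ωB97M-V/def2-TZVP//B3LYP-D3(BJ)/def2-SVP in the gas phase for the fluoro member. Chlorine in its place comes with a reaction energy of 3.1 kcal/mol in electronic energy between the separate, relaxed molecules of the two sides at ωB97M-V/def2-TZVP//B3LYP-D3(BJ)/def2-SVP in the gas phase for the chloro member. Silicon on C5 stands at a reaction energy of 4.3 kcal/mol in electronic energy between the separate, relaxed molecules of the two sides at ωB97M-V/def2-TZVP//B3LYP-D3(BJ)/def2-SVP in the gas phase for the trimethylsilyl member. Among the carbon groups, the ring on C5 has a reaction energy of 3.3 kcal/mol in electronic energy between the separate, relaxed molecules of the two sides at ωB97M-V/def2-TZVP//B3LYP-D3(BJ)/def2-SVP in the gas phase for the phenyl member. Three methyl groups on the attached carbon come with a reaction energy of 3.8 kcal/mol in electronic energy between the separate, relaxed molecules of the two sides at ωB97M-V/def2-TZVP//B3LYP-D3(BJ)/def2-SVP in the gas phase for the tert-butyl member. Three fluorines there come with a reaction energy of 2.3 kcal/mol in electronic energy between the separate, relaxed molecules of the two sides at ωB97M-V/def2-TZVP//B3LYP-D3(BJ)/def2-SVP in the gas phase for the trifluoromethyl member. The carbonyl carbon on C5 stands at a reaction energy of 5.0 kcal/mol in electronic energy between the separate, relaxed molecules of the two sides at ωB97M-V/def2-TZVP//B3LYP-D3(BJ)/def2-SVP in the gas phase for the acetyl member.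

Next come the bonds themselves, and by bond order is meant the Wiberg bond order in the IAO basis, at B3LYP-D3(BJ)/def2-SVP. Where on the path do the saddle points stand? The transition state is central in all seven members.

How evenly do the bonds change there? Fluorine and chlorine on C5 show a synchronicity of 0.69 at the transition state of the fluoro member and a synchronicity of 0.73 at the transition state of the chloro member. Silicon on C5 shows a synchronicity of 0.72 at the transition state of the trimethylsilyl member. Of the carbon groups, the ring and the three methyl groups show a synchronicity of 0.73 at the transition state of the phenyl member and a synchronicity of 0.69 at the transition state of the tert-butyl member. The carbonyl carbon and the carbon with three fluorines show a synchronicity of 0.78 at the transition state of the acetyl member and a synchronicity of 0.78 at the transition state of the trifluoromethyl member.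

How long is the breaking carbon-oxygen bond at that point? The two halogens stand at a C9-O2 distance of 2.15 Å at the transition state of the fluoro member and a C9-O2 distance of 2.15 Å at the transition state of the chloro member. Silicon on C5 goes with a C9-O2 distance of 2.19 Å at the transition state of the trimethylsilyl member. The ring and the three methyl groups go with a C9-O2 distance of 2.16 Å at the transition state of the phenyl member and a C9-O2 distance of 2.18 Å at the transition state of the tert-butyl member. The carbonyl carbon and the carbon with three fluorines go with a C9-O2 distance of 2.11 Å at the transition state of the acetyl member and a C9-O2 distance of 2.10 Å at the transition state of the trifluoromethyl member.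

Which of the two breaking bonds has come further? With fluorine on C5, at the transition state of the fluoro member, C9-O2 is further along than C7-C4. In numbers, C7-C4 has made 35% of its change in bond order at the transition state of the fluoro member, and C9-O2 has made 67% of its change in bond order. Their mean is given as well: the two breaking bonds have made 51% of their change in bond order on average. Now silicon on C5: C9-O2 is further along than C7-C4 at the transition state of the trimethylsilyl member. In numbers, C7-C4 has made 39% of its change in bond order at the transition state of the trimethylsilyl member, and C9-O2 has made 70% of its change in bond order. The mean for this group closes the comparison: the two breaking bonds have made 55% of their change in bond order on average.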